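`O=[S@:4]1[O:3][CH2:2][CH:5]=[CH:1][C@@H:6]1c1ccccc1Cl`

The bonds to track are C6-S4 and C2-O3, both gone on the right of `O=[S@:4]1[O:3][CH2:2][CH:5]=[CH:1][C@@H:6]1c1ccccc1Cl>>O=[S:4]=[O:3].Clc1ccccc1/[CH:6]=[CH:1]/[CH:5]=[CH2:2]`. The step drawn here, read from left to right, is a retro-hetero-Diels-Alder loss of sulfur dioxide from a sultine to a diene.

Left side: one molecule, a sultine ring of six atoms as drawn, running S4, O3, C2, C5, C1, C6 and back to S4. S4 carries an oxo oxygen besides its ring bonds to O3 and C6, and it is drawn as a stereocentre. C6 is the other drawn stereocentre: it holds one hydrogen and a phenyl ring with chlorine on the ring carbon next to the attachment point. C2 is a methylene carbon between O3 and C5. C5 and C1 each hold one hydrogen and share the ring's double bond. Right side: two molecules. One is sulfur dioxide, made of S4, O3 and the oxo oxygen. The other is the open-chain diene, with the chlorophenyl ring on C6 at one end and a methylene end at C2. C6-C1 rises to a double bond, drawn trans. C5-C2 rises to a double bond. O3-S4 rises to a double bond. C1-C5 drops to a single bond.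

The geometries come from B3LYP-D3(BJ)/def2-SVP and stay the same at both levels; each reaction energy is taken between the separate, relaxed molecules of the two sides; the energies are electronic, in the gas phase. For this step the calculation gives a reaction energy of 12.9 kcal/mol at B3LYP-D3(BJ)/def2-SVP and of 1.6 kcal/mol at B3LYP-D3(BJ)/def2-TZVP: the reaction energy shifts by -11.3 kcal/mol. For this class (326 counted steps), the shift has a median of -10.8 kcal/mol, eight of ten from -11.6 kcal/mol to -10.1 kcal/mol; this step is among those counted and lies inside that span. With a further step of this class in hand, its reaction energy at B3LYP-D3(BJ)/def2-SVP less 10.8 kcal/mol stands for the one at B3LYP-D3(BJ)/def2-TZVP, give or take 0.8 kcal/mol (how far the span above reaches from its median); what the margin covers is the shift's spread among the counted steps, not the error of either level. For this step the rule yields 12.9 kcal/mol less 10.8 kcal/mol, that is 2.1 kcal/mol, where B3LYP-D3(BJ)/def2-TZVP gives 1.6 kcal/mol, a gap of 0.5 kcal/mol, inside the margin.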